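The bonds that have to change in `CO[C@H:8]1[C:1](=O)[CH:2]=[C:5]1c1ccco1>>CO/[CH:8]=[C:5](\c1ccco1)[CH:2]=[C:1]=O` are C1-C8, C1-C2, C5-C8 and C2-C5. The step drawn here, read from left to right, is an electrocyclic ring opening of a cyclobutenone to a vinylketene.

The reactant has a four-membered carbon ring whose atoms run from C1 to C2, on to C5, on to C8 and back to C1. C1 is the carbonyl carbon of that ring, joined to C2 and to C8. C2 carries one hydrogen and is doubly bonded to C5. C5 carries a furan ring, attached through the furan carbon next to the furan oxygen, and its remaining ring bond goes to C8. C8 is the one stereocentre of the reactant: it bears a methoxy group and one hydrogen, and it is the ring atom between C5 and C1.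

Of the ring bonds, C1-C8 breaks, and the four-membered ring is lost with it. C1-C2 rises to a double bond. C5-C8 rises to a double bond. C2-C5 drops to a single bond. The methoxy group stays on C8, the furan ring stays on C5, and the oxygen stays on C1.

What is new in the open chain is a ketene end, in which C1 is doubly bonded to both its oxygen and C2, and an enol ether unit, in which C8 has ceased to be a stereocentre. The new double bond between C5 and C8 is drawn with the methoxy group and the furan ring cis to each other.

The geometries come from B3LYP-D3(BJ)/def2-SVP; the barriers, electronic energies in the gas phase, count from the reactant at its lowest located minimum. -0.9 kcal/mol: by so much this step's barrier moves from B3LYP-D3(BJ)/def2-SVP, 21.7 kcal/mol, to B3LYP-D3(BJ)/def2-TZVP, 20.8 kcal/mol. Of its class 578 steps are computed alike: for them that move has a median of -1.3 kcal/mol, and eight of ten lie between -2.1 kcal/mol and -0.7 kcal/mol: this step lies inside that span. The barrier at B3LYP-D3(BJ)/def2-SVP with the class's median added came within 0.8 kcal/mol of the barrier at B3LYP-D3(BJ)/def2-TZVP in eight of ten or more of these steps: allow for as much on a next step of the class. On this step itself 21.7 kcal/mol with the median added gives 20.4 kcal/mol, 0.4 kcal/mol from the 20.8 kcal/mol at B3LYP-D3(BJ)/def2-TZVP: within that allowance.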